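The two reactants are the ketene `C=[C:7]=[O:3]` and the enamine `C/[CH:5]=[CH:2]\N`. In the ketene, C7 is the central carbon: it carries a double bond to O3 on one side and a double bond to a terminal methylene carbon on the other. In the enamine, C2 bears the amino group and C5 bears a methyl group, and the two carbons are joined by a double bond. The product `C=[C:7]1[O:3][C@@H:2](N)[C@H:5]1C` is a four-membered ring holding one oxygen atom, with the methylene group left outside the ring as a double bond on C7. Two bonds form: C5-C7 is a new bond between carbons, and C2-O3 closes the ring. The bond C2-C5 drops to a single bond, and C7-O3 drops to a single bond as well. The reacting atoms C5, C7, O3 and C2 make up a ring of four atoms at the transition state.

From the structures, the forecaster reasoned that the amino group on C2 pushes electron density through the double bond onto C5. It reasoned that C7 takes up an attack readily because O3 can then carry negative charge. The forecaster expected C5-C7 to change before C2-O3, leaving a positive centre at C2 and a negative one at O3 that would then collapse onto each other. It pictured a single transition state followed by a charge-separated stretch and a ring closure without a barrier of its own, so the path would run in two stages. The forecaster thought that a polar addition of this kind should cost little, and that the gas phase and the methyl group on C5 would add somewhat to the cost. The transition state was expected to be early, since the ring would still be open there.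

Two conventions are needed to follow the path. For the energies, the level is B3LYP-D3(BJ)/def2-SVP in the gas phase and the energies are given in electronic energy, unless something else is named; a barrier is counted from the complex of the two partners. For the bonds, by bond order is meant the Wiberg bond order in the IAO basis, by charge the IAO charge. What to look at near the reactant end is the distance between the two carbon termini and the distance between C2 and O3: 2% into the stretch of the path in which the bonds change, the electronic energy at B3LYP-D3(BJ)/def2-SVP in the gas phase stands at 4.2 kcal/mol above the complex of the two partners; C5-C7 is 2.50 Å long (bond order 0.10), C2-O3 is 2.90 Å long (0.02).

How high does the energy go from there? The top of the profile corresponds to a barrier in electronic energy above the complex of the two partners at B3LYP-D3(BJ)/def2-SVP in the gas phase that comes to 23.8 kcal/mol. A single-point refinement on the same geometry yields a barrier in electronic energy above the complex of the two partners at ωB97M-V/def2-TZVP//B3LYP-D3(BJ)/def2-SVP in the gas phase that comes to 22.2 kcal/mol. As to the height, the blind forecast of 12.0 kcal/mol for the barrier in electronic energy above the complex of the two partners at B3LYP-D3(BJ)/def2-SVP in the gas phase came out 11.8 kcal/mol too low. Where does this top lie along the path? The transition state lies at 56% of the stretch of the path in which the bonds change. The blind forecast that the transition state would be early does not hold: judged by how far the bond changes have come, the transition state is central.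

Beyond the top, the bond to watch is the one to oxygen, and the carbon-carbon contact serves as the reference beside it: 74% into the stretch of the path in which the bonds change, the electronic energy at B3LYP-D3(BJ)/def2-SVP in the gas phase stands at 16.2 kcal/mol above the complex of the two partners; C5-C7 is 1.52 Å long (bond order 0.94), C2-O3 is 2.07 Å long (0.42). Regarding the sequence of the two new bonds, the blind forecast that C5-C7 would change before C2-O3 along the path holds: along the path C2-O3 lags behind C5-C7. On the form of the profile as a whole, the forecast that the path would run in two stages does not hold: the path has a single stage.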